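`F/[CH:2]=[CH:3]/[CH:7]=[CH2:9].C/[CH:1]=[CH:8]/C=O`

The ring of atoms in which the bonds change takes in six carbons at the saddle point, C1, C8, C2, C3, C7 and C9, and the reaction that closes it is drawn as `F/[CH:2]=[CH:3]/[CH:7]=[CH2:9].C/[CH:1]=[CH:8]/C=O>>C[C@@H:1]1[CH2:9][CH:7]=[CH:3][C@H:2](F)[C@H:8]1C=O`. As drawn, from left to right, this step is a Diels-Alder reaction. The fluorine stands on C2, the methyl group on C1 and the formyl group on C8. Two bonds form, C9-C1 and C2-C8. C3-C2, C9-C7 and C1-C8 each drop to a single bond, and C7-C3 rises to a double bond. The transition state discussed here is exo, with the formyl group s-cis to the C1-C8 double bond.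

The saddle point and the minima on both sides were optimised at B3LYP-D3(BJ)/def2-SVP, and every other level named below is a single point on those geometries. This discussion concerns that one saddle point alone. How high is the barrier at the level of the geometry? What does each single point give for the barrier and for the reaction energy? How large is each shift against the geometry's own level?

In this discussion, unless something else is named, barriers are counted from the separated molecules and given in electronic energy, in the gas phase, at B3LYP-D3(BJ)/def2-SVP. The calculation finds a barrier that comes to 11.7 kcal/mol above the separated molecules, in electronic energy at B3LYP-D3(BJ)/def2-SVP in the gas phase. The step carries a reaction energy of -40.0 kcal/mol between the separate, relaxed molecules of the two sides, in electronic energy at B3LYP-D3(BJ)/def2-SVP in the gas phase.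

The single points begin at B3LYP/6-31G(d). There the calculation arrives at a barrier that comes to 21.0 kcal/mol above the separated molecules, in electronic energy at B3LYP/6-31G(d)//B3LYP-D3(BJ)/def2-SVP in the gas phase. The same single point yields a reaction energy of -31.8 kcal/mol between the separate, relaxed molecules of the two sides, in electronic energy at B3LYP/6-31G(d)//B3LYP-D3(BJ)/def2-SVP in the gas phase. Going from B3LYP-D3(BJ)/def2-SVP to B3LYP/6-31G(d)//B3LYP-D3(BJ)/def2-SVP, in electronic energy in the gas phase, raises the barrier, counted from the separated molecules, by 9.3 kcal/mol.

Two levels with one basis set come next, M06-2X/6-311+G(d,p) and ωB97X-D/6-311+G(d,p). The step now has a barrier that comes to 15.9 kcal/mol above the separated molecules, in electronic energy at M06-2X/6-311+G(d,p)//B3LYP-D3(BJ)/def2-SVP in the gas phase. Beside it stands a reaction energy of -43.0 kcal/mol between the separate, relaxed molecules of the two sides, in electronic energy at M06-2X/6-311+G(d,p)//B3LYP-D3(BJ)/def2-SVP in the gas phase. Going from B3LYP-D3(BJ)/def2-SVP to M06-2X/6-311+G(d,p)//B3LYP-D3(BJ)/def2-SVP, in electronic energy in the gas phase, raises the barrier, counted from the separated molecules, by 4.2 kcal/mol. The second of the pair assigns the step a barrier that comes to 18.1 kcal/mol above the separated molecules, in electronic energy at ωB97X-D/6-311+G(d,p)//B3LYP-D3(BJ)/def2-SVP in the gas phase. Its counterpart for the two sides is a reaction energy of -42.8 kcal/mol between the separate, relaxed molecules of the two sides, in electronic energy at ωB97X-D/6-311+G(d,p)//B3LYP-D3(BJ)/def2-SVP in the gas phase. Going from B3LYP-D3(BJ)/def2-SVP to ωB97X-D/6-311+G(d,p)//B3LYP-D3(BJ)/def2-SVP, in electronic energy in the gas phase, raises the barrier, counted from the separated molecules, by 6.4 kcal/mol.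

The series closes with ωB97M-V/def2-TZVP. This single point assigns the step a barrier that comes to 18.9 kcal/mol above the separated molecules, in electronic energy at ωB97M-V/def2-TZVP//B3LYP-D3(BJ)/def2-SVP in the gas phase. For the two sides it yields a reaction energy of -42.5 kcal/mol between the separate, relaxed molecules of the two sides, in electronic energy at ωB97M-V/def2-TZVP//B3LYP-D3(BJ)/def2-SVP in the gas phase. Going from B3LYP-D3(BJ)/def2-SVP to ωB97M-V/def2-TZVP//B3LYP-D3(BJ)/def2-SVP, in electronic energy in the gas phase, raises the barrier, counted from the separated molecules, by 7.2 kcal/mol.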